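`CC(=O)[N-:7][N+:4](C)=[CH2:2].CO[CH:5]=[CH2:1]`

Two bonds to make, C2-C1 and N7-C5, and none to break outright, reading `CC(=O)[N-:7][N+:4](C)=[CH2:2].CO[CH:5]=[CH2:1]>>CO[C@@H:5]1[N:7](C(C)=O)[N:4](C)[CH2:2][CH2:1]1` from left to right. The step drawn here, read from left to right, is a 1,3-dipolar cycloaddition of an azomethine imine to an alkene. Note to self, the partners: the azomethine imine is `CC(=O)[N-:7][N+:4](C)=[CH2:2]`, its three-atom chain running C2, N4, N7. C2 is a methylene end, double-bonded to N4. N4 bears a methyl group and the formal positive charge. N7 bears an acetyl group and the formal negative charge. The alkene is `CO[CH:5]=[CH2:1]`, methyl vinyl ether: C1 is its bare methylene end, and C5 bears the methoxy group and one hydrogen. Pairing as drawn: methylene end to methylene end through C2-C1, and acetyl-bearing nitrogen to methoxy-bearing carbon through N7-C5. C2-N4 drops to a single bond, and C1-C5 drops to a single bond. New in `CO[C@H:5]1[CH2:1][CH2:2][N:4](C)[N:7]1C(C)=O` is a five-membered ring of C5, N7, N4, C2 and C1. The formal charges on N4 and N7 are gone, and C5 is now a stereocentre, bonded to N7. In this class two molecules meet at the saddle point; level, geometries and harmonic frequencies: B3LYP-D3(BJ)/def2-SVP, gas phase; both barriers count from the separated molecules. Zero-point energy is what a molecule's vibrations keep at absolute zero; a barrier takes in its change from starting point to saddle point. This step's barrier goes from 5.4 kcal/mol in electronic energy to 6.7 kcal/mol with zero-point energy: by +1.3 kcal/mol. +1.5 kcal/mol is the median correction over 101 of the class's steps, and +1.2 kcal/mol to +1.7 kcal/mol holds four in five of them; the step told here lies inside that range. With only the electronic barrier of a further step in hand: add 1.5 kcal/mol, keep 0.3 kcal/mol as margin; at least four of five counted steps lay inside. The rule's answer for this step is 6.9 kcal/mol, the calculated barrier 6.7 kcal/mol; they part by 0.2 kcal/mol: inside the margin.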